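Bonds to make and break in `C[Si](C)(C)[N:8]=[N+:7]=[N-:3].C/[CH:9]=[CH:6]/C#N>>C[Si](C)(C)[N:8]1[N:7]=[N:3][C@H:6](C#N)[C@H:9]1C`: N8-C9 and N3-C6 form, and no bond breaks. The step drawn here, read from left to right, is a 1,3-dipolar cycloaddition of an azide to an alkene.

Take the azide, `C[Si](C)(C)[N:8]=[N+:7]=[N-:3]`, which is trimethylsilyl azide: a silicon carrying three methyl groups and a chain of three nitrogens. N8 is the nitrogen on silicon, N7 is the middle nitrogen with the formal plus charge, and N3 is the terminal nitrogen with the formal minus charge. The chain is drawn with two double bonds, N8-N7 and N7-N3.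

The alkene is `C/[CH:9]=[CH:6]/C#N`, drawn as the trans isomer. C6 carries the cyano group and a hydrogen; C9 carries a methyl group and a hydrogen. The two alkene carbons are different, so the pairing has to be read off the labels: the silylated end of the azide, N8, bonds to the methyl-bearing C9, and the terminal N3 bonds to the cyano-bearing C6. N7 gains no bond to carbon.

N8-N7 drops to a single bond, and C9-C6 drops to a single bond. N7-N3 is drawn as a double bond on both sides of the arrow. The cyano group and the silicon-nitrogen bond are drawn untouched.

What is new in the product, `C[C@@H:9]1[C@@H:6](C#N)[N:3]=[N:7][N:8]1[Si](C)(C)C`, is a ring of five atoms, closed by the two new bonds, with the formal charges gone. N8 now bears the silyl group, N7 and C9. C6 and C9 are now stereocentres, C6 with its cyano group and C9 with its methyl group.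

Barriers from the separated molecules, in electronic energy, in the gas phase, on geometries optimised at B3LYP-D3(BJ)/def2-SVP. Between B3LYP/def2-SVP and B3LYP-D3(BJ)/def2-SVP this step's barrier moves by -8.3 kcal/mol: from 24.5 kcal/mol to 16.2 kcal/mol. Among the 443 steps of its class computed alike the median move is -7.8 kcal/mol; between -9.4 kcal/mol and -6.3 kcal/mol lie eight of ten: this step lies inside that span. A next step of this class computed alike: its barrier at B3LYP/def2-SVP plus the class's median, give or take 1.6 kcal/mol, is what to expect at B3LYP-D3(BJ)/def2-SVP: it held in eight of ten or more of these steps. For this step the sum is 16.7 kcal/mol and the barrier at B3LYP-D3(BJ)/def2-SVP 16.2 kcal/mol: 0.5 kcal/mol apart, within the allowance.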